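How high is the barrier of this step at the level of its optimised structures, and what do other levels give on those structures?

In the diene `C/[CH:9]=[CH:8]\[CH:3]=[CH2:1]`, C9 carries a methyl group and C1 is a methylene end. In the partner `C/[N:7]=[CH:4]/c1ccncc1`, N7 carries a methyl group, and C4 carries one hydrogen and a pyridine ring, bonded through the ring carbon opposite the ring nitrogen. The whole step as drawn is `C/[CH:9]=[CH:8]\[CH:3]=[CH2:1].C/[N:7]=[CH:4]/c1ccncc1>>C[C@@H:9]1[CH:8]=[CH:3][CH2:1][C@H:4](c2ccncc2)[N:7]1C`. As drawn, from left to right, this step is a hetero-Diels-Alder reaction of a diene with a heterodienophile. The bonds C1-C4 and C9-N7 form, so a ring of six atoms closes in the product, with the methyl group on C9 and the pyridine ring on C4. C3-C8 rises to a double bond, while C1-C3, C8-C9 and C4-N7 each drop to a single bond.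

The saddle point and the minima on both sides were optimised at B3LYP-D3(BJ)/def2-SVP. At the saddle point the reacting atoms form a ring of six atoms, and the shape is exo. Every other level here is a single point on those structures. What barrier and what reaction energy belong to the step at the level of the optimised structures? What does each other level give for the two quantities, and what is the shift in the barrier?

What follows is electronic energy at B3LYP-D3(BJ)/def2-SVP in the gas phase, with each barrier counted from the separated molecules, wherever nothing else is named. The calculation gives the step a 21.7 kcal/mol barrier in electronic energy above the separated molecules at B3LYP-D3(BJ)/def2-SVP in the gas phase. For the change from one side to the other it has a reaction energy that comes to -29.7 kcal/mol in electronic energy between the separate, relaxed molecules of the two sides at B3LYP-D3(BJ)/def2-SVP in the gas phase.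

Two levels share their basis set with that starting level, and they come next. The first of them assigns the step a 34.3 kcal/mol barrier in electronic energy above the separated molecules at B3LYP/def2-SVP//B3LYP-D3(BJ)/def2-SVP in the gas phase, beside a reaction energy that comes to -19.1 kcal/mol in electronic energy between the separate, relaxed molecules of the two sides at B3LYP/def2-SVP//B3LYP-D3(BJ)/def2-SVP in the gas phase. For this level, in electronic energy in the gas phase, the change from B3LYP-D3(BJ)/def2-SVP to B3LYP/def2-SVP//B3LYP-D3(BJ)/def2-SVP raises the barrier, counted from the separated molecules, by 12.6 kcal/mol. The second assigns a 20.0 kcal/mol barrier in electronic energy above the separated molecules at PBE0-D3(BJ)/def2-SVP//B3LYP-D3(BJ)/def2-SVP in the gas phase, beside a reaction energy that comes to -39.3 kcal/mol in electronic energy between the separate, relaxed molecules of the two sides at PBE0-D3(BJ)/def2-SVP//B3LYP-D3(BJ)/def2-SVP in the gas phase. Here, in electronic energy in the gas phase, the change from B3LYP-D3(BJ)/def2-SVP to PBE0-D3(BJ)/def2-SVP//B3LYP-D3(BJ)/def2-SVP lowers the barrier, counted from the separated molecules, by 1.7 kcal/mol.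

The remaining two levels have a different basis set, the same one for both. One of them yields a 25.3 kcal/mol barrier in electronic energy above the separated molecules at M06-2X/6-311+G(d,p)//B3LYP-D3(BJ)/def2-SVP in the gas phase, along with a reaction energy that comes to -32.7 kcal/mol in electronic energy between the separate, relaxed molecules of the two sides at M06-2X/6-311+G(d,p)//B3LYP-D3(BJ)/def2-SVP in the gas phase. As for its shift, in electronic energy in the gas phase, the change from B3LYP-D3(BJ)/def2-SVP to M06-2X/6-311+G(d,p)//B3LYP-D3(BJ)/def2-SVP raises the barrier, counted from the separated molecules, by 3.6 kcal/mol. The last level yields a 27.0 kcal/mol barrier in electronic energy above the separated molecules at ωB97X-D/6-311+G(d,p)//B3LYP-D3(BJ)/def2-SVP in the gas phase, along with a reaction energy that comes to -33.0 kcal/mol in electronic energy between the separate, relaxed molecules of the two sides at ωB97X-D/6-311+G(d,p)//B3LYP-D3(BJ)/def2-SVP in the gas phase. Finally, in electronic energy in the gas phase, the change from B3LYP-D3(BJ)/def2-SVP to ωB97X-D/6-311+G(d,p)//B3LYP-D3(BJ)/def2-SVP raises the barrier, counted from the separated molecules, by 5.3 kcal/mol.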